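Student: Which bonds change when these two molecules join, and what sits at the atoms that react?

Tutor: Let us read the groups off the drawing. The left side has two molecules. In the nitrile imine `COC(=O)[C:3]#[N+:5][N-:2]C`, a methyl group sits on N2 and a methyl ester group on C3; N5 carries a formal positive charge and N2 a formal negative charge. In the alkyne `Cl[C:8]#[CH:6]`, a chlorine atom sits on C8 and a hydrogen atom on C6. The right side has one molecule, the pyrazole `COC(=O)[c:3]1[n:5][n:2](C)[c:8](Cl)[cH:6]1`. The step drawn here, read from left to right, is a 1,3-dipolar cycloaddition of a nitrile imine to an alkyne.

Two bonds are new on the product side. C3-C6 forms between the carbon with the ester group and the carbon with the hydrogen atom. N2-C8 forms between the nitrogen with the methyl group and the carbon with the chlorine atom. Neither new bond reaches N5, the middle atom of the nitrile imine. The product's ring has five atoms: three from the nitrile imine, C3, N5 and N2, and two from the alkyne, C6 and C8. The formal charges on N5 and N2 are gone from the product as drawn. No bond breaks outright. C3-N5, triple on the left, drops to a double bond. C6-C8, also triple on the left, drops to a double bond.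

Energies, geometries and harmonic frequencies alike come from B3LYP-D3(BJ)/def2-SVP, gas phase; each reaction energy is the difference between the separate, relaxed molecules of the two sides: what the product side has, less what the reactant side has; throughout this class two molecules become one. A correction of +5.4 kcal/mol leads from this step's reaction energy of -118.8 kcal/mol in electronic energy to -113.4 kcal/mol with zero-point energy. Zero-point energy is what vibrations hold even at absolute zero; two molecules end as one, so free motion has turned into further vibrations, and the product side holds more zero-point energy. Over 22,029 computed steps of every class in which two molecules become one (up to 28 non-hydrogen atoms), around a median of +4.5 kcal/mol, four in five of the corrections lie from +3.4 kcal/mol to +5.6 kcal/mol; without a class to go by, the estimate is the electronic reaction energy plus 4.5 kcal/mol, give or take 1.1 kcal/mol. That count is mostly of cycloadditions, though, and a whole class of any kind can lie outside its margin. Counting this class alone, 384 steps give a median correction of +5.8 kcal/mol, four in five between +5.3 kcal/mol and +7.0 kcal/mol; this step lies inside that range. The reaction energy with zero-point energy of a further step of this class is estimated by its electronic reaction energy plus 5.8 kcal/mol, the margin being 1.2 kcal/mol (how far that range reaches from its median); such a margin covers the correction alone and says nothing of how accurate either reaction energy is. On this step, by the count of molecules alone, -118.8 kcal/mol plus 4.5 kcal/mol gives -114.3 kcal/mol, 0.9 kcal/mol from the computed -113.4 kcal/mol: inside the count's margin of 1.1 kcal/mol. By the class's median, -118.8 kcal/mol plus 5.8 kcal/mol, the estimate for this step is -113.0 kcal/mol: a gap of 0.4 kcal/mol to the computed -113.4 kcal/mol, inside the class's margin of 1.2 kcal/mol; here the class's rule comes nearer.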